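Start with the drawing: `[cH:6]1[cH:5][n:10][n:11][cH:4][n:8]1.CN(C)/[CH:7]=[CH:1]/C=O>>CN(C)[C@H:7]1[C@@H:5]2[CH:6]=[N:8][C@@H:4]([N:11]=[N:10]2)[C@@H:1]1C=O`. The ring `[cH:6]1[cH:5][n:10][n:11][cH:4][n:8]1` has six atoms, three of them nitrogen. C5 carries a hydrogen and stands between C6 and N10. C4 also carries a hydrogen and stands between N8 and N11, and N10 and N11 are bonded to each other. On the open-chain partner `CN(C)/[CH:7]=[CH:1]/C=O`, C7 carries the dimethylamino group and C1 carries the formyl group, with the double bond C7-C1 between them. Reading across to the product, C5-C7 and C4-C1 form, so a new two-carbon link bridges the ring. N10-N11 rises to a double bond, C6-N8 rises to a double bond, and C7-C1 drops to a single bond. As drawn, from left to right, this step is a Diels-Alder reaction of an azine with an alkene.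

The forecaster reasoned that the amino group pushed electron density into the alkene and made it a good donor. It reasoned that the three ring nitrogens made the ring a good acceptor. It expected that pairing to keep the barrier down. It expected a cost on the way up for giving up the aromatic stabilisation of the ring and the push-pull conjugation of the alkene. For the reaction energy, the forecaster argued that two sigma bonds replacing two pi bonds should pay well. It thought that the lost aromatic stabilisation, the bicyclic azo product and the lost conjugation between amino group and aldehyde would eat into that gain. It expected the reaction to release energy with those costs set against the gain.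

For everything below, energies are given in electronic energy at ωB97M-V/def2-TZVP//B3LYP-D3(BJ)/def2-SVP in the gas phase and a barrier is counted from the separated molecules, unless something else is named. The calculation finds a 21.5 kcal/mol barrier at ωB97M-V/def2-TZVP//B3LYP-D3(BJ)/def2-SVP in the gas phase, in electronic energy, above the separated molecules. The blind forecast of 18.0 kcal/mol for the barrier in electronic energy above the separated molecules at ωB97M-V/def2-TZVP//B3LYP-D3(BJ)/def2-SVP in the gas phase lies 3.5 kcal/mol under the calculated value.

The two partners can also start from the complex they form, a second place to count from. That start carries a 30.6 kcal/mol barrier at ωB97M-V/def2-TZVP//B3LYP-D3(BJ)/def2-SVP in the gas phase, in electronic energy, above the complex of the two partners. The distance between the two starting points can be read on the geometries' own method too. Counted from the complex of the two partners the barrier in electronic energy at B3LYP-D3(BJ)/def2-SVP in the gas phase is 11.7 kcal/mol higher than counted from the separated molecules. One caution: in a basis of this size each partner borrows the other's basis functions once the two are close, which lowers the complex and the transition state by a few kcal/mol against the separated molecules (basis-set superposition).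

Now the method, on unchanged geometries. On the geometries optimised at B3LYP-D3(BJ)/def2-SVP, the saddle point's and those of the minima on both sides, the barrier in electronic energy above the separated molecules in the gas phase comes to 18.4 kcal/mol at B3LYP-D3(BJ)/def2-SVP, 18.0 kcal/mol at PBE0-D3(BJ)/def2-TZVP, 21.3 kcal/mol at ωB97X-D/6-311+G(d,p), 19.9 kcal/mol at ωB97X-D/def2-SVP and 21.5 kcal/mol at ωB97M-V/def2-TZVP. Take the moves away from the geometries' own method one at a time. To begin with, in electronic energy in the gas phase, the change from B3LYP-D3(BJ)/def2-SVP to PBE0-D3(BJ)/def2-TZVP//B3LYP-D3(BJ)/def2-SVP moves the barrier, counted from the separated molecules, by 0.4 kcal/mol: the two values count as about the same. Next, in electronic energy in the gas phase, the change from B3LYP-D3(BJ)/def2-SVP to ωB97X-D/def2-SVP//B3LYP-D3(BJ)/def2-SVP raises the barrier, counted from the separated molecules, by 1.5 kcal/mol. And finally, in electronic energy in the gas phase, the change from B3LYP-D3(BJ)/def2-SVP to ωB97X-D/6-311+G(d,p)//B3LYP-D3(BJ)/def2-SVP raises the barrier, counted from the separated molecules, by 2.9 kcal/mol.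

The step ends at the bridged product `CN(C)[C@@H]1[C@@H](C=O)[C@H]2N=C[C@@H]1N=N2`. The path has a 14.1 kcal/mol reaction energy at B3LYP-D3(BJ)/def2-SVP in the gas phase, in electronic energy, between the minima at the two ends of the path. It also has a 5.2 kcal/mol reaction energy at ωB97M-V/def2-TZVP//B3LYP-D3(BJ)/def2-SVP in the gas phase, in electronic energy, between the minima at the two ends of the path. The step has a -3.9 kcal/mol reaction energy at ωB97M-V/def2-TZVP//B3LYP-D3(BJ)/def2-SVP in the gas phase, in electronic energy, between the separate, relaxed molecules of the two sides. The blind forecast of -12.0 kcal/mol for the reaction energy in electronic energy between the separate, relaxed molecules of the two sides at ωB97M-V/def2-TZVP//B3LYP-D3(BJ)/def2-SVP in the gas phase lies 8.1 kcal/mol under the calculated value.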